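`C[S@:1]([CH2:7][C:5](c1ccoc1)=[CH2:8])=[O:6]>>C[S:1][O:6][CH2:8][C:5](c1ccoc1)=[CH2:7]`

`C[S@:1]([CH2:7][C:5](C=O)=[CH2:8])=[O:6]>>C[S:1][O:6][CH2:8][C:5](C=O)=[CH2:7]`

Each of the two reactions drawn here, read from left to right, is a [2,3]-sigmatropic rearrangement of an allylic sulfoxide or selenoxide (the Mislow-Evans type).

The two structures differ in one group: C5 carries a 3-furyl ring in the 3-furyl member and a formyl group in the formyl member. The rest of the drawing is common to both. Each reactant is an allylic sulfoxide. Its sulfur, S1, bears a methyl group, the oxygen O6 and the methylene carbon C7; C7 is joined to C5, and C5 is joined by a double bond to the terminal methylene carbon C8. The three carbons C7, C5 and C8 make up the allyl chain, with C5 as its middle atom. In both reactions the bond C8-O6 forms and the bond C7-S1 breaks. In the same step C5-C7 rises to a double bond, while C8-C5 and S1-O6 each drop to a single bond. The varied group therefore sits next to the atoms of both changing bonds: its carbon neighbours on C5 are C7 and C8. Each product has the chain C8-O6-S1 with the methyl group on S1, and C7 is now a terminal methylene carbon double-bonded to C5, which still bears the 3-furyl ring or the formyl group.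

Either member's barrier starts from the reactant at its lowest located minimum; gaps of 1.0 kcal/mol or less are left uncalled; the level B3LYP-D3(BJ)/def2-SVP and the gas phase apply to every barrier here; one set of geometries, from B3LYP-D3(BJ)/def2-SVP, serves both kinds of energy, and the harmonic frequencies come from there too; a zero-point-corrected energy holds the electronic energy and the zero-point energy of the harmonic vibrations.

In electronic energy, the 3-furyl member has a barrier of 14.7 kcal/mol and the formyl member one of 13.2 kcal/mol; between the two lies a gap of 1.5 kcal/mol, the formyl member being the lower.

The 3-furyl member's barrier stands at 13.8 kcal/mol and the formyl member's at 12.5 kcal/mol in the zero-point-corrected energy, a gap of 1.3 kcal/mol with the formyl member as the lower.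

From electronic energy to the zero-point-corrected energy the 3-furyl member's barrier moves by -0.9 kcal/mol and the formyl member's by -0.7 kcal/mol: the gap (the formyl member's barrier less the 3-furyl member's) goes from -1.5 kcal/mol to -1.3 kcal/mol and so moves by 0.2 kcal/mol.

Among 131 counted pairs that 119 reactions of the class form, the sizes of the moves have these medians: 0.7 kcal/mol for a barrier, 0.1 kcal/mol for a gap; for eight of ten gaps the move is 0.2 kcal/mol or less; taken over the 76 pairs whose gap is called in electronic energy: the same order in the zero-point-corrected energy in 74, the other order in none, too close to call in 2; the class's count takes in this pair too.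

Should a further pair of this class come up, take the gap in electronic energy as the estimate of the gap in the zero-point-corrected energy, usually to within 0.2 kcal/mol; against a gap's 0.1 kcal/mol, a barrier's own median move is 0.7 kcal/mol: twice as much or more; these numbers are on the change of the kind of energy alone, not on how true the harmonic treatment is.

Worked on this pair: a move of 0.2 kcal/mol, within the allowance of 0.2 kcal/mol; and the order stands: the lower barrier is the formyl member's in electronic energy and in the zero-point-corrected energy.

How often such an estimate holds was counted on some computed cases of the class; for further cases it may hold less often.

The def2-SVP basis is too small for the bonds of oxidised sulfur. On the same geometries the more reliable ωB97M-V/def2-TZVP gives electronic barriers of 26.6 kcal/mol for the 3-furyl member and 24.2 kcal/mol for the formyl member.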